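The structures as drawn are these: `Cl[B:7](Cl)[CH2:2]/[CH:1]=[CH:4]/c1ccccn1>>Cl[B:7](Cl)[C@@H:4](c1ccccn1)[CH:1]=[CH2:2]`. On the left, boron B7 carries two chlorine atoms and is bonded to the methylene carbon C2. C2 is bonded to C1, and C1 is joined to C4 by a double bond. C4 carries one hydrogen and a pyridine ring, attached through the ring carbon next to nitrogen. The pyridine ring is a six-membered ring with one nitrogen atom. On the right, B7 still carries both chlorine atoms, but its carbon neighbour is now C4. C4 has four different substituents: boron, hydrogen, the pyridine ring and C1. The drawing gives it one configuration. C2 has become the terminal methylene carbon of a vinyl group. The step drawn here, read from left to right, is a 1,3-borotropic shift of an allylboron compound.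

Reading the two sides against each other, B7-C4 forms and B7-C2 breaks in the same step. In the drawn structures, C2-C1 rises to a double bond and C1-C4 drops to a single bond. Boron thus passes from one end of the three-carbon chain C2, C1, C4 to the other, and the pyridine ring and both chlorine atoms stay on the atoms that carry them on the left.

For the numbers that now enter, unless something else is named, barriers are counted from the minimum at the reactant end of the path and given in electronic energy, in the gas phase, at B3LYP-D3(BJ)/def2-SVP. In the same way, the bond orders are of Wiberg's kind, in the IAO basis. The path runs in one stage.

Take the two bonds at boron, B7-C4 and B7-C2: at 2% of the stretch of the path in which the bonds change, the electronic energy at B3LYP-D3(BJ)/def2-SVP in the gas phase is 9.8 kcal/mol above the minimum at the reactant end of the path, with B7-C4 at 2.62 Å (bond order 0.10), B7-C2 at 1.58 Å (0.95).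

How high does the path reach? The computed path has a barrier that comes to 24.5 kcal/mol in electronic energy above the minimum at the reactant end of the path at B3LYP-D3(BJ)/def2-SVP in the gas phase. Beside it stands a barrier that comes to 21.0 kcal/mol in electronic energy above the minimum at the reactant end of the path at ωB97M-V/def2-TZVP//B3LYP-D3(BJ)/def2-SVP in the gas phase.

Where on the path does the transition state lie? The transition state lies at 61% of the stretch of the path in which the bonds change.

How far has the change in bond order gone at the transition state? The two forming and breaking bonds have made 56% of their change in bond order at the transition state, on average: by that measure (under 40% early, over 60% late) it is central; where it lies on the way, in per cent of the stretch, is another measure.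

Past the transition state, the atoms to look at are again C4 and C2 at B7: at 74% of the stretch of the path in which the bonds change, the electronic energy at B3LYP-D3(BJ)/def2-SVP in the gas phase is 21.9 kcal/mol above the minimum at the reactant end of the path, with B7-C4 at 1.65 Å (bond order 0.77), B7-C2 at 2.13 Å (0.33).

From the point at 74% of that stretch the energy has 15.6 kcal/mol yet to fall to the minimum at the product end of the path. The calculation gives the step a reaction energy of 6.3 kcal/mol in electronic energy between the minima at the two ends of the path at B3LYP-D3(BJ)/def2-SVP in the gas phase.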